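`CCOC(=O)/[CH:6]=[CH:8]\[CH2:7][O:5][C:4]#[N:2]`

The ester group sits on C6, one end of the double bond to C8. The other neighbour of C8 is the methylene carbon C7, which bears O5 of the cyanate group, and O5 is joined to C4, the carbon of the cyano group that ends in N2. The reaction as drawn is `CCOC(=O)/[CH:6]=[CH:8]\[CH2:7][O:5][C:4]#[N:2]>>CCOC(=O)[C@H:6]([CH:8]=[CH2:7])[N:2]=[C:4]=[O:5]`. As drawn, from left to right, this step is a [3,3]-sigmatropic rearrangement of an allylic cyanate or thiocyanate to an isocyanate or isothiocyanate. As drawn, N2-C6 forms and O5-C7 breaks, while C7-C8 rises to a double bond, C8-C6 drops to a single bond, N2-C4 drops to a double bond and C4-O5 rises to a double bond. The reacting atoms form a ring of six atoms at the transition state. That transition state is s-cis: the oxygen of the non-reacting carbonyl group on C6 stands on the same side of its bond to C6 as the double bond C8-C6.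

From these structures the forecaster reasoned that the ester group on C6 would stabilise a developing negative charge there. The forecaster reasoned that O5 would leave C7 with its electron pair as N2 attacked C6, so it expected O5-C7 to change ahead of N2-C6. The forecaster reasoned that the isocyanate would be a much more stable heterocumulene than the cyanate, and it expected a strongly exothermic step. The forecaster judged the s-cis arrangement less favourable than its alternative, and it expected a barrier above what that alternative would give. The forecaster concluded that a strongly exothermic step with O5-C7 cleavage slightly leading should have a central transition state. The path should run in a single stage without an intermediate.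

The setting, unless another is named: electronic energy, B3LYP-D3(BJ)/def2-SVP, the gas phase, with a barrier measured from the minimum at the reactant end of the path. Bond orders are Wiberg bond orders in the IAO basis.

How high is the barrier? The climb comes out as a barrier of 20.4 kcal/mol above the minimum at the reactant end of the path, in electronic energy at ωB97M-V/def2-TZVP//B3LYP-D3(BJ)/def2-SVP in the gas phase. Beside it stands a barrier of 16.1 kcal/mol above the minimum at the reactant end of the path, in electronic energy at B3LYP-D3(BJ)/def2-SVP in the gas phase. The blind forecast of 26.0 kcal/mol for the barrier in electronic energy above the minimum at the reactant end of the path at B3LYP-D3(BJ)/def2-SVP in the gas phase turned out 9.9 kcal/mol too high.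

Where on the path does the transition state lie? The transition state is reached at 30% of the stretch of the path in which the bonds change. The blind forecast that the transition state would be central does not hold: judged by how far the bond changes have come, the transition state is early.

Now the shape of the path. The forecast that the path would run in one stage holds: the path has a single stage.

Do O5-C7 and N2-C6 change together or one after the other? The forecast that O5-C7 would change before N2-C6 along the path holds: along the path O5-C7 changes before N2-C6. O5-C7 reaches half of its change at 24% of the stretch of the path in which the bonds change, and N2-C6 reaches half of its change at 56% of that stretch.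

Attention then turns to the atoms of N2-C6 and O5-C7: at 51% of the stretch of the path in which the bonds change, the electronic energy at B3LYP-D3(BJ)/def2-SVP in the gas phase is 11.3 kcal/mol above the minimum at the reactant end of the path, with N2-C6 at 2.07 Å (bond order 0.43), O5-C7 at 2.35 Å (0.12). Next, for the same two bonds, at 98% of that stretch the energy is -14.8 kcal/mol, with N2-C6 at 1.51 Å (bond order 0.89), O5-C7 at 2.93 Å (0.01).

The path goes on beyond the point at 98% of that stretch: the energy there is still 11.4 kcal/mol above the minimum at the product end of the path. The calculation gives a reaction energy that comes to -26.2 kcal/mol between the minima at the two ends of the path, in electronic energy at B3LYP-D3(BJ)/def2-SVP in the gas phase.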